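Notes on one change. The drawing comes first, and here is the acetyl member: `C/[N+:9]([CH2-:4])=[CH:6]\[C:1](C)=O.C1CC1[C:2]#[CH:3]>>C[N:9]1[CH2:4][C:2](C2CC2)=[CH:3][C@@H:6]1[C:1](C)=O`. In `C/[N+:9]([CH2-:4])=[CH:6]\[C:1](C)=O` the acetyl group sits on C6, joined through C1, N9 carries a methyl group, and C4 is a methylene end. The alkyne `C1CC1[C:2]#[CH:3]` has a cyclopropyl group on C2 and a hydrogen on C3. Two bonds form, C6-C3 and C4-C2, and the five-membered ring of `C[C:1](=O)[C@H:6]1[CH:3]=[C:2](C2CC2)[CH2:4][N:9]1C` closes through N9. The hydrogen member starts from `C[N+:9](=[CH2:6])[CH2-:4]` and the same alkyne, and it ends in `C[N:9]1[CH2:6][CH:3]=[C:2](C2CC2)[CH2:4]1`. The one change therefore sits directly on C6, an atom that takes on a new bond.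

The forecaster reasoned that the alkyne would be a neutral partner carrying a mild donor group. It reasoned that the filled orbital of the nitrogen reactant would push into the empty orbital of the alkyne, and it judged that the donor ability of that reactant would decide the barrier. The forecaster argued that the carbonyl group on C6 would delocalize the negative charge and lower that filled orbital. The forecaster expected extra energy to be spent at C6 for pyramidalizing and for breaking the conjugation. The forecaster concluded that the hydrogen member would have the clearly lower barrier, and it put a figure on the gap.

Here the level is ωB97M-V/def2-TZVP//B3LYP-D3(BJ)/def2-SVP in the gas phase, energies are told in electronic energy and a barrier is measured from the separated molecules, save where something else is named. The blind forecast that the hydrogen member would have the lower barrier holds: the barrier in electronic energy above the separated molecules at ωB97M-V/def2-TZVP//B3LYP-D3(BJ)/def2-SVP in the gas phase for the acetyl member, 6.0 kcal/mol, is higher than that for the hydrogen member, 1.0 kcal/mol. On the size of the gap, the blind forecast of 5.0 kcal/mol for the gap by which the hydrogen member would lie below the other, both barriers taken in electronic energy above the separated molecules at ωB97M-V/def2-TZVP//B3LYP-D3(BJ)/def2-SVP in the gas phase, came out exactly right, which counts as a hit. Read from one member across to the other, the barrier in electronic energy above the separated molecules at ωB97M-V/def2-TZVP//B3LYP-D3(BJ)/def2-SVP in the gas phase of the acetyl member lies 5.0 kcal/mol above that of the hydrogen member.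

Now the transition states. In the acetyl member the shape is s-cis: the oxygen of the carbonyl group lies on the same side of its bond to C6 as the double bond C6-N9. In the hydrogen member the reacting atoms form a ring of five atoms. The acetyl group stands on C6. The next bond to ask about is C6-C3. Bond orders are Wiberg bond orders in the IAO basis, at B3LYP-D3(BJ)/def2-SVP. C6-C3 at the transition state of the hydrogen member, 2.52 Å, is longer than that bond at the transition state of the acetyl member, 2.45 Å, and the share of its change in bond order that C6-C3 has made at the transition state of the hydrogen member, 18%, and that at the transition state of the acetyl member, 23%, are about the same.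

Then C4-C2, the bond at the methylene end. C4-C2 at the transition state of the acetyl member, 2.30 Å, is shorter than that bond at the transition state of the hydrogen member, 2.53 Å, and the share of its change in bond order that C4-C2 has made at the transition state of the acetyl member, 27%, is larger than that at the transition state of the hydrogen member, 17%.

Now each member by itself, the two new bonds set against each other. C6-C3 at the transition state of the hydrogen member, 2.52 Å, and C4-C2, 2.53 Å, are about the same, and at the transition state of the hydrogen member, C6-C3 and C4-C2 are about equally far along. C4-C2 at the transition state of the acetyl member, 2.30 Å, is shorter than C6-C3, 2.45 Å, and C4-C2 and C6-C3 are about equally far along at the transition state of the acetyl member. As for the place on the path, the transition state is early in both members.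

The step ends at the closed ring. The reaction energy in electronic energy between the separate, relaxed molecules of the two sides at ωB97M-V/def2-TZVP//B3LYP-D3(BJ)/def2-SVP in the gas phase for the hydrogen member, -86.5 kcal/mol, is lower than that for the acetyl member, -74.8 kcal/mol.

One check on the barriers, at the geometry's own functional: the barrier in electronic energy above the separated molecules at B3LYP-D3(BJ)/def2-SVP in the gas phase for the acetyl member, 3.4 kcal/mol, is higher than that for the hydrogen member, -1.3 kcal/mol.

Does the C6-C3 distance at the transition state go along with the barrier here?

In this pair the lower barrier in electronic energy above the separated molecules at ωB97M-V/def2-TZVP//B3LYP-D3(BJ)/def2-SVP in the gas phase goes with the longer C6-C3 distance at the transition state.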